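`FC(F)(F)c1ccc([N+:1]#[C-:3])cc1.Cl[c:7]1[n:10][n:4][c:8](Cl)[n:5][n:2]1`

Each of the ring carbons C7 and C8 of the tetrazine `Clc1nnc(Cl)nn1` carries a chlorine atom and sits between two ring nitrogens, and the terminal carbon C3 of the isocyanide `[C-:3]#[N+:1]c1ccc(C(F)(F)F)cc1` is bound to N1 alone, which carries a benzene ring with a trifluoromethyl group in the para position. The reaction as drawn is `FC(F)(F)c1ccc([N+:1]#[C-:3])cc1.Cl[c:7]1[n:10][n:4][c:8](Cl)[n:5][n:2]1>>FC(F)(F)c1ccc([N:1]=[C:3]2[C@:7]3(Cl)[N:10]=[N:4][C@@:8]2(Cl)[N:5]=[N:2]3)cc1`. As drawn, from left to right, this step is a [4+1] cycloaddition of an isocyanide to a 1,2,4,5-tetrazine. Two bonds form, C3-C7 and C3-C8, so C3 comes to bridge C7 and C8 and ends doubly bonded to N1. In the ring, N2-N5 and N4-N10 rise to a double bond, while C7-N2, C7-N10, N5-C8 and C8-N4 drop to a single bond.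

The forecaster reasoned that the lone pair on C3 should flow into the empty orbital of the tetrazine. It argued that the two chlorine atoms should make that ring a better acceptor. The forecaster judged the trifluoromethyl group to be a remote influence. Activation of both partners should lower the barrier, and the forecaster reasoned that the bending of the ring should keep it from vanishing. The forecaster reasoned that two new carbon-carbon sigma bonds and an imine pi bond should outweigh the loss of the ring's stabilisation and of one isocyanide pi bond, mistakenly counting the imine pi bond as a gain when it is simply the isocyanide's remaining pi bond. An exothermic step was expected, and the forecaster thought the cage should temper the gain.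

How high is the saddle point? Unless something else is named, an energy here is an electronic energy at ωB97M-V/def2-TZVP on geometries from B3LYP-D3(BJ)/def2-SVP in the gas phase and a barrier is counted from the separated molecules. The calculation gives a 15.1 kcal/mol barrier at ωB97M-V/def2-TZVP//B3LYP-D3(BJ)/def2-SVP in the gas phase, in electronic energy, above the separated molecules. The blind forecast of 16.0 kcal/mol for the barrier in electronic energy above the separated molecules at ωB97M-V/def2-TZVP//B3LYP-D3(BJ)/def2-SVP in the gas phase proved 0.9 kcal/mol too high, which counts as a hit.

Zero-point energy enters next and leaves a 15.8 kcal/mol barrier at ωB97M-V/def2-TZVP//B3LYP-D3(BJ)/def2-SVP in the gas phase, in electronic energy with zero-point energy, above the separated molecules. Enthalpy comes with a 15.6 kcal/mol barrier at ωB97M-V/def2-TZVP//B3LYP-D3(BJ)/def2-SVP in the gas phase, in enthalpy, above the separated molecules. Free energy then brings a 26.6 kcal/mol barrier at ωB97M-V/def2-TZVP//B3LYP-D3(BJ)/def2-SVP in the gas phase, in free energy (harmonic, 1 atm), above the separated molecules. The barrier, counted from the separated molecules, rises by 11.5 kcal/mol when free energy (harmonic, 1 atm) takes the place of electronic energy at B3LYP-D3(BJ)/def2-SVP in the gas phase. The treatment of low modes after Grimme lets the entropy of each vibration lie between that of a harmonic oscillator and that of a free rotor, the closer to the rotor the softer the vibration, while zero-point energy and enthalpy stay harmonic. With that treatment the computed value is a 28.8 kcal/mol barrier at ωB97M-V/def2-TZVP//B3LYP-D3(BJ)/def2-SVP in the gas phase, in free energy (low modes after Grimme, 1 atm), above the separated molecules. The standard state is the remaining choice, and the harmonic treatment then has a 24.7 kcal/mol barrier at ωB97M-V/def2-TZVP//B3LYP-D3(BJ)/def2-SVP in the gas phase, in free energy (harmonic, 1 M), above the separated molecules. The treatment after Grimme has a 26.9 kcal/mol barrier at ωB97M-V/def2-TZVP//B3LYP-D3(BJ)/def2-SVP in the gas phase, in free energy (low modes after Grimme, 1 M), above the separated molecules.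

The count can also start from the complex that the two partners form. From that zero the optimised path shows a 20.3 kcal/mol barrier at ωB97M-V/def2-TZVP//B3LYP-D3(BJ)/def2-SVP in the gas phase, in electronic energy, above the complex of the two partners. The same zero gives a 24.7 kcal/mol barrier at ωB97M-V/def2-TZVP//B3LYP-D3(BJ)/def2-SVP in the gas phase, in free energy (harmonic, 1 atm), above the complex of the two partners. Counted from the complex of the two partners the barrier in electronic energy at B3LYP-D3(BJ)/def2-SVP in the gas phase is 6.6 kcal/mol higher than counted from the separated molecules. Keep basis-set superposition in mind: with a double-zeta basis, partners that sit close use each other's basis functions, so the complex and the saddle point both come out a few kcal/mol too low relative to the separated molecules.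

Where does the step lead? The step closes with a reaction energy of -6.4 kcal/mol at ωB97M-V/def2-TZVP//B3LYP-D3(BJ)/def2-SVP in the gas phase, in electronic energy, between the separate, relaxed molecules of the two sides. The blind forecast of -22.0 kcal/mol for the reaction energy in electronic energy between the separate, relaxed molecules of the two sides at ωB97M-V/def2-TZVP//B3LYP-D3(BJ)/def2-SVP in the gas phase proved 15.6 kcal/mol too low. The path has a reaction energy of -1.2 kcal/mol at ωB97M-V/def2-TZVP//B3LYP-D3(BJ)/def2-SVP in the gas phase, in electronic energy, between the minima at the two ends of the path. It also has a reaction energy of 1.1 kcal/mol at B3LYP-D3(BJ)/def2-SVP in the gas phase, in electronic energy, between the minima at the two ends of the path.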